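`C[C:6]1=[C:5](Br)[C@H:8]2CC[C@@H:2]1[C:7]2=[O:9]`

A bromine atom sits on C5 and a methyl group on C6, the two alkene carbons of the reactant, and a carbonyl group, C7 with O9, is bonded to the two ring carbons next to them, C2 and C8. The step as drawn is `C[C:6]1=[C:5](Br)[C@H:8]2CC[C@@H:2]1[C:7]2=[O:9]>>C[C:6]1=[CH:2]CC[CH:8]=[C:5]1Br.[C-:7]#[O+:9]`.

As drawn, from left to right, this step is a cheletropic loss of carbon monoxide from a cyclic ketone to a diene.

What kind of skeleton does the reactant have? `C[C:6]1=[C:5](Br)[C@H:8]2CC[C@@H:2]1[C:7]2=[O:9]` is a bridged bicyclic ketone with seven ring atoms. C2 and C8 are its bridgeheads, and each bears one hydrogen. Three bridges join them: C7 alone, the alkene pair C6 and C5, and two methylene groups. C6 is bonded to C2, and C5 to C8. The carbonyl carbon C7 bears nothing but O9 and the two bridgeheads.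

Which bonds break? C8-C7 breaks and C2-C7 breaks. Both of these end at C7, so the bridge of one atom is lost and one molecule gives two. None of the changes joins two atoms that were unbonded in the reactant.

What becomes of the bonds that remain? C8-C5 rises to a double bond, C6-C2 rises to a double bond, and C5-C6 drops to a single bond. C7-O9 rises to a triple bond.

What is new in the products? The six-membered ring remains in `C[C:6]1=[CH:2]CC[CH:8]=[C:5]1Br`, now a diene with bromine and methyl on its inner carbons C5 and C6 and one hydrogen on each end, C8 and C2. The other product, `[C-:7]#[O+:9]`, is carbon monoxide, drawn with a formal negative charge on C7 and a formal positive charge on O9.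

Barriers from the reactant at its lowest located minimum, in electronic energy, in the gas phase, on geometries optimised at B3LYP-D3(BJ)/def2-SVP.

This step's barrier is 35.6 kcal/mol at B3LYP-D3(BJ)/def2-SVP and 32.6 kcal/mol at B3LYP-D3(BJ)/def2-TZVP: it moves by -3.0 kcal/mol. Of its class 378 steps are computed alike: for them that move has a median of -3.5 kcal/mol, and eight of ten lie between -4.0 kcal/mol and -2.7 kcal/mol: this step lies inside that span. In eight of ten or more of these steps the class's median, added to the barrier at B3LYP-D3(BJ)/def2-SVP, gave the barrier at B3LYP-D3(BJ)/def2-TZVP to within 0.8 kcal/mol: on a next step of the class computed alike allow for that much. For this step the sum is 32.1 kcal/mol and the barrier at B3LYP-D3(BJ)/def2-TZVP 32.6 kcal/mol: 0.5 kcal/mol apart, within the allowance.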